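Take the lactone `O=[C:5]1[CH2:1][C:8](C2CC2)=[CH:3][CH2:6][O:4]1` and read off what sits on the reacting atoms. C5 is the carbonyl carbon of the ester group, bonded to the ring oxygen O4 and to the methylene carbon C1. C8 is the ring carbon that carries the cyclopropyl group, and it is bonded to C1 and doubly bonded to C3. C3 bears one hydrogen and is bonded to the second methylene carbon, C6, which is bonded to O4. The ring as drawn has six members.

What has to happen? Two ring bonds break, C1-C5 and C6-O4. C5 and O4 leave with the carbonyl oxygen as carbon dioxide, `O=[C:5]=[O:4]`, and the remaining carbons make up the diene `[CH2:6]=[CH:3][C:8](=[CH2:1])C1CC1`, with the cyclopropyl group still on C8. O4-C5 rises to a double bond, C1-C8 and C3-C6 each rise to a double bond, and C8-C3 drops to a single bond.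

What should you expect from the drawing alone? One would expect a single transition state and no intermediate, because six electrons would move around the ring. The forecaster reasoned that the carbon-oxygen bond at C6 would stretch first because it was the weaker of the two and allylic. It argued that the oxygen would take on carboxylate-like character as that bond stretched, and that the cyclopropyl group on C8 would stabilise a partial positive charge. It expected C1-C5 to lag because that bond would have no comparable way to be polarised. The forecaster reasoned that stretching two ring bonds would be only partly repaid at the transition state by the forming diene and carbon dioxide. It concluded that the transition state would be late because both bonds would have to stretch before the new double bonds were well formed.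

Now to the calculation, and to its terms. Unless something else is named, an energy here is an electronic energy at B3LYP-D3(BJ)/def2-SVP in the gas phase, and a barrier is counted from the minimum at the reactant end of the path. By bond order is meant the Wiberg bond order in the IAO basis, by charge the IAO charge.

How many stages does the path have? The blind forecast that the path would run in one stage holds: the path has a single stage.

Where on that path is the saddle point? The transition state comes at 50% of the stretch of the path in which the bonds change. Stop there and look at the two ring bonds that have to break. At 50% of the stretch of the path in which the bonds change the electronic energy at B3LYP-D3(BJ)/def2-SVP in the gas phase is 35.0 kcal/mol above the minimum at the reactant end of the path, with C1-C5 at 1.70 Å (bond order 0.69), C6-O4 at 2.25 Å (0.26).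

How high is the climb to this point? The calculation puts it at a 35.0 kcal/mol barrier in electronic energy above the minimum at the reactant end of the path at B3LYP-D3(BJ)/def2-SVP in the gas phase. Right beside it stands a 40.2 kcal/mol barrier in electronic energy above the minimum at the reactant end of the path at ωB97M-V/def2-TZVP//B3LYP-D3(BJ)/def2-SVP in the gas phase. As for the height, the blind forecast of 40.0 kcal/mol for the barrier in electronic energy above the minimum at the reactant end of the path at B3LYP-D3(BJ)/def2-SVP in the gas phase lies 5.0 kcal/mol over the calculated value. Turning to the place of the saddle point on the path, the blind forecast that the transition state would be late does not hold: judged by how far the bond changes have come, the transition state is central.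

Do the two bonds change together or one after the other? At the transition state, C6-O4 is further along than C1-C5. C6-O4 reaches half of its change at 36% of the stretch of the path in which the bonds change, and C1-C5 reaches half of its change at 65% of that stretch. The blind forecast that C6-O4 would change before C1-C5 along the path holds: along the path C6-O4 changes before C1-C5.

Now move on to the product end of the stretch and look at what is left of the same two bonds. At 99% of the stretch of the path in which the bonds change the electronic energy at B3LYP-D3(BJ)/def2-SVP in the gas phase is 15.5 kcal/mol above the minimum at the reactant end of the path, with C1-C5 at 2.35 Å (bond order 0.09), C6-O4 at 2.62 Å (0.02).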